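To make and to break in `N[CH:8]1[CH2:2][CH:5]1[CH:1]=O>>N/[CH:8]=[CH:5]/[CH2:2][CH:1]=O`: C2-C1 forms, while C8-C2 and C5-C1 break. The bonds that change in this step: a carbon-carbon bond forms, two carbon-carbon bonds break and a carbon-carbon single bond becomes a double bond; the members of its class, steps that start from one molecule, drawn from two public data sets and recomputed here, share this pattern. Of a structure only the changing bonds, and which of them have an atom in common, decide on membership; 10 non-hydrogen atoms is the largest member's size.

The reactant is a cyclopropane, a three-membered ring of C8, C2 and C5. C8 carries an amino group and one hydrogen. C5 carries one hydrogen and a formyl group, whose carbon is C1, with its own hydrogen and its double bond to oxygen. C2 is the ring's methylene carbon, with two hydrogens and no substituent. The two ring carbons with substituents are C8 and C5, and they are the pair bonded to each other in the bond that changes its order. The formyl carbon starts out on C5 and ends up on C2, a shift between neighbouring ring atoms.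

The product is an open chain with no ring and two functions, an enamine and an aldehyde. C8-C5 rises to a double bond, drawn trans, with the amino group on C8 and the methylene carbon C2 on C5 across it. C2 now bears the formyl group. At the saddle point the reacting atoms C1, C2, C5 and C8 form a ring of four atoms.

The two barriers are taken from the minimum at the reactant end of the path; one level serves throughout, B3LYP-D3(BJ)/def2-SVP, for geometries and harmonic frequencies too; free energies are for an ideal gas at 1 atm, 298.15 K; in this class one molecule passes through the saddle point. From electronic to Gibbs free energy a barrier adds three changes: zero-point energy, thermal enthalpy, and entropy times minus the temperature. A correction of -2.1 kcal/mol leads from this step's barrier of 61.1 kcal/mol in electronic energy to 59.0 kcal/mol in free energy. Over 406 counted steps of the class: a median correction of -2.1 kcal/mol, -3.5 kcal/mol to -1.0 kcal/mol for four in five; this step's correction lies inside that range. Taking 2.1 kcal/mol off the electronic barrier of each of these steps gave the one in free energy to within 1.4 kcal/mol in at least four cases in five: the margin to keep. Applied here the rule yields 59.0 kcal/mol, the calculation 59.0 kcal/mol; that leaves 0.0 kcal/mol, which is inside the margin.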